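`[CH:7]#[N+:8][NH-:5].C[C:3](C)=[N:6]C1CC1`

The single change in this pair is the group on N6: cyclopropyl in `C[C:3](C)=[N:6]C1CC1`, 2-furyl in `C[C:3](C)=[N:6]c1ccco1`. Each of these meets the same molecule, `[CH:7]#[N+:8][NH-:5]`, and the two reactions as drawn are `[CH:7]#[N+:8][NH-:5].C[C:3](C)=[N:6]C1CC1>>C[C:3]1(C)[NH:5][N:8]=[CH:7][N:6]1C1CC1` and `[CH:7]#[N+:8][NH-:5].C[C:3](C)=[N:6]c1ccco1>>C[C:3]1(C)[NH:5][N:8]=[CH:7][N:6]1c1ccco1`. Reading the drawings, two bonds form, C7-N6 and N5-C3, and a ring of five atoms closes through C3, N5, N8, C7 and N6. N6-C3, drawn double in the partner, drops to a single bond. C7-N8 is drawn triple on the left and double in the ring.

The exchanged group stands directly on a reacting atom: N6 receives the new bond from C7, and C3, the site of the other new bond, is its immediate neighbour. Two questions are open at this point. What does the exchange on N6 do to the barrier? And what does it do to the way the two new bonds share the work at the transition state?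

Energies are given in electronic energy at ωB97M-V/def2-TZVP//B3LYP-D3(BJ)/def2-SVP in the gas phase and a barrier is counted from the separated molecules, unless something else is named. In the calculation, from the cyclopropyl member to the 2-furyl member the barrier in electronic energy above the separated molecules at ωB97M-V/def2-TZVP//B3LYP-D3(BJ)/def2-SVP in the gas phase goes up by 1.4 kcal/mol, from 4.7 kcal/mol to 6.1 kcal/mol.

For the transition states, by bond order is meant the Wiberg bond order in the IAO basis, at B3LYP-D3(BJ)/def2-SVP. The change sits on N6, and the bond to ask about next is C7-N6. How far has it come in each member, set beside N5-C3? Take the cyclopropyl group on N6: C7-N6 is further along than N5-C3 at the transition state of the cyclopropyl member. Now the 2-furyl group: at the transition state of the 2-furyl member, N5-C3 is less advanced than C7-N6. How far each bond has come can also be put as a share of its whole change, and the evenness of the two can be put beside it; here the two members are about the same in the mean share of their change in bond order that the two forming bonds have made, the share of its change in bond order that C7-N6 has made, the share of its change in bond order that N5-C3 has made and the synchronicity, all at the transition state. As for the place of the saddle point on the path, the transition state is early in both members.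

Where does the step end? Both products carry the new ring, `CC1(C)NN=CN1C1CC1` and `CC1(C)NN=CN1c1ccco1`, and the reaction energy in electronic energy between the separate, relaxed molecules of the two sides at ωB97M-V/def2-TZVP//B3LYP-D3(BJ)/def2-SVP in the gas phase for the 2-furyl member, -62.5 kcal/mol, is higher than that for the cyclopropyl member, -63.6 kcal/mol. A further view of the pair comes with the level used to optimise the structures, where the barrier in electronic energy above the separated molecules at B3LYP-D3(BJ)/def2-SVP in the gas phase for the cyclopropyl member, 3.0 kcal/mol, is lower than that for the 2-furyl member, 4.9 kcal/mol.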